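`C[C:4]1=[CH:7][C:9](=O)[C@:8]1(C)Cc1ccccc1`

How far does the barrier of this step depend on the level of theory I pick?

The bonds to keep your eye on are C9-C8, C9-C7, C4-C8 and C7-C4, in `C[C:4]1=[CH:7][C:9](=O)[C@:8]1(C)Cc1ccccc1>>C/[C:4]([CH:7]=[C:9]=O)=[C:8](/C)Cc1ccccc1`. Read the drawing atom by atom. The left side holds a four-membered ring. C9-C8 is one side of that ring, and C9 carries the carbonyl oxygen. C8 bears a methyl group and a benzyl group, and C4 bears a methyl group. C9-C8 breaks, and the ring is gone on the right side. C7-C4 drops to a single bond. C4-C8 rises to a double bond. C9-C7 rises to a double bond as well, which leaves C9 with two double bonds, one to C7 and one to oxygen.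

The step drawn here, read from left to right, is an electrocyclic ring opening of a cyclobutenone to a vinylketene.

That leaves three questions for you. How high is the saddle point on the way there? How much does that height depend on the level chosen? And what separates the two ends of the path?

The saddle point and the minima on both sides were optimised at B3LYP-D3(BJ)/def2-SVP, the geometry's own level. B3LYP-D3(BJ)/6-31G(d) and M06-2X/6-311+G(d,p) are single points on those structures. Unless something else is named, an energy here is an electronic energy at B3LYP-D3(BJ)/def2-SVP in the gas phase, and a barrier is counted from the reactant at its lowest located minimum.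

Take the shifts before the barriers, one level at a time. For the change of basis set within one functional, set against B3LYP-D3(BJ)/def2-SVP, B3LYP-D3(BJ)/6-31G(d)//B3LYP-D3(BJ)/def2-SVP moves the barrier, counted from the reactant at its lowest located minimum, by 0.0 kcal/mol, which counts as about the same, both in electronic energy in the gas phase. The remaining level has a functional and a basis set of its own, and here set against B3LYP-D3(BJ)/def2-SVP, M06-2X/6-311+G(d,p)//B3LYP-D3(BJ)/def2-SVP raises the barrier, counted from the reactant at its lowest located minimum, by 2.4 kcal/mol, both in electronic energy in the gas phase.

Now the height itself: the barrier in electronic energy above the reactant at its lowest located minimum in the gas phase, always with the saddle point and the minima on both sides as optimised at B3LYP-D3(BJ)/def2-SVP, comes to 29.0 kcal/mol at B3LYP-D3(BJ)/def2-SVP, 29.0 kcal/mol at B3LYP-D3(BJ)/6-31G(d) and 31.4 kcal/mol at M06-2X/6-311+G(d,p).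

The last question concerns the two ends of the path, `CC1=CC(=O)[C@]1(C)Cc1ccccc1` on the left and `C/C(C=C=O)=C(/C)Cc1ccccc1` on the right. For this pair the calculation has a 3.0 kcal/mol reaction energy in electronic energy between the separate, relaxed molecules of the two sides at B3LYP-D3(BJ)/def2-SVP in the gas phase. Next comes a 3.7 kcal/mol reaction energy in electronic energy between the separate, relaxed molecules of the two sides at B3LYP-D3(BJ)/6-31G(d)//B3LYP-D3(BJ)/def2-SVP in the gas phase, and then a 3.1 kcal/mol reaction energy in electronic energy between the separate, relaxed molecules of the two sides at M06-2X/6-311+G(d,p)//B3LYP-D3(BJ)/def2-SVP in the gas phase.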